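`C/[C:6](C1OCCO1)=[S+:3]\[O-:5].[CH2:4]=[CH2:2]`

The ring of reacting atoms in which the bonds change holds five atoms at the saddle point: C6, S3, O5, C2 and C4. Three of them come from one molecule and two from the other. The reaction as drawn is `C/[C:6](C1OCCO1)=[S+:3]\[O-:5].[CH2:4]=[CH2:2]>>C[C@:6]1(C2OCCO2)[S:3][O:5][CH2:2][CH2:4]1`.

As drawn, from left to right, this step is a 1,3-dipolar cycloaddition of a sulfine (a thiocarbonyl oxide) to an alkene.

The sulfine is `C/[C:6](=[S+:3]\[O-:5])C1OCCO1`. Its three reacting atoms stand in a row: C6 carries a double bond to S3, S3 carries the formal positive charge and a single bond to O5, and O5 carries the formal negative charge. The alkene is ethene, `[CH2:4]=[CH2:2]`, with C4 and C2 as its two methylene ends, joined by a double bond. Each of those ends bears two hydrogens and nothing else. So the alkene brings no substituent to the reacting atoms, and all the substitution stands on the sulfine.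

C6 bears two groups: a methyl group and a saturated ring of three carbons and two oxygens. That ring is joined to C6 through the carbon between its two oxygens, an acetal carbon that bears one hydrogen. Both acetal oxygens therefore stand two bonds away from C6. S3 and O5 bear no further group.

Now the bonds. Two bonds form. C6-C4 is the new bond from the substituted carbon of the sulfine to one methylene end of ethene. O5-C2 is the new bond from the oxygen to the other methylene end. C6-S3 drops to a single bond, and C4-C2 drops to a single bond. S3-O5 stands as a single bond on both sides of the drawing. Neither S3 nor O5 carries a formal charge in the product, `C[C@@]1(C2OCCO2)CCOS1`.

Walk round the new ring of that product: C6 to S3, S3 to O5, O5 to C2, C2 to C4, and C4 back to C6. Sulfur and oxygen sit side by side in it. C6 now carries four single bonds, to S3, C4, the methyl group and the acetal carbon, and it is drawn as a stereocentre. The acetal ring itself is the same on both sides of the drawing.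

A bond's progress is the share made of its change in Wiberg bond order from end to end of the path; the energies, electronic, in the gas phase, at B3LYP-D3(BJ)/def2-SVP, count from the complex of the two partners. This step's barrier is 18.9 kcal/mol and its reaction energy -38.9 kcal/mol. At the saddle point C6-C4 measures 2.18 Å (bond order 0.40) and O5-C2 measures 2.23 Å (bond order 0.32). The 299 steps of its class, computed alike, have a median of 37% for how far the two forming bonds have come at the saddle point, and eight of ten lie between 33% and 39%; here it is 37% on the mean: this step lies inside that span. Of these steps the half with a reaction energy of -30.6 kcal/mol or under has its saddle points at a median of 36%, the other half at 38%: in this class the bonds have come less far at the saddle points of the more downhill steps; this step is of the more downhill half. Beside two other classes computed alike, from the most downhill on, each with its median reaction energy and the median of how far the bonds have come at its saddle points: 274 steps of the kind a retro-Diels-Alder loss of dinitrogen from a 3,6-dihydropyridazine to a diene: -31.5 kcal/mol, 38%; this step's own class, 299 steps: -30.6 kcal/mol, 37%; 382 steps of the kind an azide-tetrazole ring closure: +0.9 kcal/mol, 36%. In this step's class the bonds have come within 4 points of the class's median in eight of ten or more of the steps: so much to allow for on a next step of the class; less far the more downhill that next step is. The def2-SVP basis is too small for the bonds of oxidised sulfur. On the same geometries the more reliable ωB97M-V/def2-TZVP gives this step a barrier of 27.1 kcal/mol and a reaction energy of -33.0 kcal/mol. At ωB97M-V/def2-TZVP the median reaction energy for this step's class would be about -27 kcal/mol in place of -30.6 kcal/mol. At ωB97M-V/def2-TZVP the median reaction energy for the azide-tetrazole ring closure would be about -5 kcal/mol in place of +0.9 kcal/mol, so over half of the steps counted for it are downhill, not uphill.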